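Let us start with what is drawn on the board: `C/[CH:4]=[CH:9]/[CH:6]=[CH2:3].C/[N:5]=[CH:2]/c1ccoc1>>C[C@@H:4]1[CH:9]=[CH:6][CH2:3][N:5](C)[C@H:2]1c1ccoc1`. We look at the four atoms that take up new bonds. C4 carries a methyl group, and its neighbour C9 belongs to the chain of the diene. C3, at the other end of that chain, is a bare methylene end. On the second molecule, C2 bears one hydrogen and a furan ring, joined through a ring carbon that is not bonded to the oxygen. N5 carries a methyl group.

The step drawn here, read from left to right, is a hetero-Diels-Alder reaction of a diene with a heterodienophile.

Two bonds form, C4-C2 and C3-N5. C4-C9 and C6-C3 drop to single bonds, C9-C6 rises to a double bond, and C2-N5 drops to a single bond. The product holds a six-membered ring with nitrogen in it, and C4 and C2 are stereocentres as drawn. The transition state on this path is exo, and its reacting atoms form a ring of six.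

So how high is the barrier? From where do we count it? And how much does the number move when the structures stay put and the energy is evaluated another way?

We fix the setting, unless another is named: electronic energy, ωB97M-V/def2-TZVP//B3LYP-D3(BJ)/def2-SVP, the gas phase, with a barrier measured from the separated molecules. The calculation gives this step a barrier that comes to 25.3 kcal/mol above the separated molecules, in electronic energy at ωB97M-V/def2-TZVP//B3LYP-D3(BJ)/def2-SVP in the gas phase.

Now the starting point. The two partners can also sit together in a complex, and that minimum at the reactant end of the path is a zero of its own. From there the calculation has a barrier that comes to 26.9 kcal/mol above the complex of the two partners, in electronic energy at ωB97M-V/def2-TZVP//B3LYP-D3(BJ)/def2-SVP in the gas phase. We can also put a figure on the gap between the two zeros. Counted from the complex of the two partners the barrier in electronic energy at B3LYP-D3(BJ)/def2-SVP in the gas phase is 2.7 kcal/mol higher than counted from the separated molecules. One caution: in a basis of this size each partner borrows the other's basis functions once the two are close, which lowers the complex and the transition state by a few kcal/mol against the separated molecules (basis-set superposition).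

Next we hold the structures still and change only the level that evaluates them. On the geometries optimised at B3LYP-D3(BJ)/def2-SVP, the saddle point's and those of the minima on both sides, the barrier in electronic energy above the separated molecules in the gas phase comes to 17.7 kcal/mol at B3LYP-D3(BJ)/def2-SVP, 18.3 kcal/mol at B3LYP-D3(BJ)/6-31G(d), 22.3 kcal/mol at B3LYP-D3(BJ)/def2-TZVP and 25.3 kcal/mol at ωB97M-V/def2-TZVP. Each shift is read against the level of the geometries. With B3LYP-D3(BJ)/def2-SVP as the reference, B3LYP-D3(BJ)/6-31G(d)//B3LYP-D3(BJ)/def2-SVP moves the barrier, counted from the separated molecules, by no more than 0.6 kcal/mol, in electronic energy in the gas phase: the two values count as about the same. With B3LYP-D3(BJ)/def2-SVP as the reference, B3LYP-D3(BJ)/def2-TZVP//B3LYP-D3(BJ)/def2-SVP gives a barrier, counted from the separated molecules, that is 4.6 kcal/mol higher, in electronic energy in the gas phase.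

Where does the step lead? The path carries a -25.2 kcal/mol reaction energy between the minima at the two ends of the path, in electronic energy at B3LYP-D3(BJ)/def2-SVP in the gas phase. The calculation also has a -29.0 kcal/mol reaction energy between the minima at the two ends of the path, in electronic energy at ωB97M-V/def2-TZVP//B3LYP-D3(BJ)/def2-SVP in the gas phase.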